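`C[C:4](=[CH2:7])/[CH:1]=[CH:6]/C.O=C[CH:5]=[CH2:3]`

Two new single bonds have to be made, C7-C5 and C6-C3, and no bond is cut outright. The carbon chain C7, C4, C1, C6 belongs to the diene `[CH2:7]=[C:4](C)/[CH:1]=[CH:6]/C`, in which C4 carries a methyl group and C6 another. The pair C5, C3 is the alkene of `[CH2:3]=[CH:5]C=O`, with the aldehyde group on C5 and C3 as the methylene end. As drawn, C7-C4 drops to a single bond, C1-C6 drops to a single bond, and C5-C3 drops to a single bond, while C4-C1 rises to a double bond. The product `C[C:4]1=[CH:1][C@H:6](C)[CH2:3][C@@H:5](C=O)[CH2:7]1` is a cyclohexene in which C6, with its methyl group, and C5, with its aldehyde group, have become stereocentres, joined through C3. The labelled equation is `C[C:4](=[CH2:7])/[CH:1]=[CH:6]/C.O=C[CH:5]=[CH2:3]>>C[C:4]1=[CH:1][C@H:6](C)[CH2:3][C@@H:5](C=O)[CH2:7]1`.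

At the saddle point the reacting atoms form a ring of six atoms, the diene is s-cis, and the approach is exo. This saddle point and the minima on both sides of it were optimised once, and every further level is a single point on those structures. Two questions are then open. How high is the barrier at the level of the geometries? How far does the number differ when other levels are applied to the same structures?

A convention comes before any energy: the level is B3LYP-D3(BJ)/def2-SVP in the gas phase and the energies are given in electronic energy, unless something else is named; a barrier is counted from the separated molecules. For the level of the geometries the calculation gives a barrier in electronic energy above the separated molecules at B3LYP-D3(BJ)/def2-SVP in the gas phase that comes to 11.7 kcal/mol. The product side enters with a reaction energy of -43.4 kcal/mol in electronic energy between the separate, relaxed molecules of the two sides at B3LYP-D3(BJ)/def2-SVP in the gas phase.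

The next level keeps the name of the method and changes the basis set. Here the single points yield a barrier in electronic energy above the separated molecules at B3LYP-D3(BJ)/def2-TZVP//B3LYP-D3(BJ)/def2-SVP in the gas phase that comes to 15.5 kcal/mol. As a shift, in electronic energy in the gas phase, the change from B3LYP-D3(BJ)/def2-SVP to B3LYP-D3(BJ)/def2-TZVP//B3LYP-D3(BJ)/def2-SVP raises the barrier, counted from the separated molecules, by 3.8 kcal/mol. The computed balance of the step is a reaction energy of -35.4 kcal/mol in electronic energy between the separate, relaxed molecules of the two sides at B3LYP-D3(BJ)/def2-TZVP//B3LYP-D3(BJ)/def2-SVP in the gas phase.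

Two further levels use that second basis set. The one taken up next has a barrier in electronic energy above the separated molecules at ωB97M-V/def2-TZVP//B3LYP-D3(BJ)/def2-SVP in the gas phase that comes to 18.7 kcal/mol. Against the level of the geometries, in electronic energy in the gas phase, the change from B3LYP-D3(BJ)/def2-SVP to ωB97M-V/def2-TZVP//B3LYP-D3(BJ)/def2-SVP raises the barrier, counted from the separated molecules, by 7.0 kcal/mol. It comes with a reaction energy of -44.5 kcal/mol in electronic energy between the separate, relaxed molecules of the two sides at ωB97M-V/def2-TZVP//B3LYP-D3(BJ)/def2-SVP in the gas phase.

The remaining level assigns the step a barrier in electronic energy above the separated molecules at ωB97X-D/def2-TZVP//B3LYP-D3(BJ)/def2-SVP in the gas phase that comes to 19.2 kcal/mol. Its product side stands at a reaction energy of -43.8 kcal/mol in electronic energy between the separate, relaxed molecules of the two sides at ωB97X-D/def2-TZVP//B3LYP-D3(BJ)/def2-SVP in the gas phase. For the barrier, in electronic energy in the gas phase, the change from B3LYP-D3(BJ)/def2-SVP to ωB97X-D/def2-TZVP//B3LYP-D3(BJ)/def2-SVP raises the barrier, counted from the separated molecules, by 7.5 kcal/mol.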